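`CC(C)(c1cc(F)cc(F)c1)[CH:2]=[O+:1][BH3-:3]`

Student: How does H3 travel in this reaction, `CC(C)(c1cc(F)cc(F)c1)[CH:2]=[O+:1][BH3-:3]>>CC(C)(c1cc(F)cc(F)c1)[CH2:2][O:1][BH2:3]`, and how high is the path it takes?

Tutor: Start with the bonds that have to be made and broken. H3-C2 forms and B3-H3 breaks, so one bond appears, one goes, and both involve H3. Now write out the left side atom by atom. B3 carries three hydrogens, H3 among them, and a negative formal charge. O1 joins B3 to C2 and carries a positive formal charge. C2 is doubly bonded to O1 and holds one hydrogen of its own. Its remaining neighbour is a carbon with two methyl groups and a phenyl ring that bears two fluorine atoms. On the right side, C2 holds the former H3 as its second hydrogen, C2-O1 drops to a single bond, and the formal charges on O1 and B3 are gone. B3 stays attached to O1 and keeps its two remaining hydrogens. So H3 has to pass from one neighbour of O1 to the other.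

As drawn, from left to right, this step is a hydride shift from boron to carbon in the Lewis adduct of a borane and a carbonyl compound.

Before we talk about heights and bonds, let us agree on terms. The level is B3LYP-D3(BJ)/def2-SVP in the gas phase and the energies are given in electronic energy, unless something else is named; a barrier is counted from the minimum at the reactant end of the path. Charges are IAO charges and bond orders are Wiberg bond orders in the IAO basis.

With that agreed, we can take the open questions one at a time. Where does the transition state lie? The transition state lies at 1% of the stretch of the path in which the bonds change. How high does it stand? The climb comes out as a barrier of 14.9 kcal/mol in electronic energy above the minimum at the reactant end of the path at B3LYP-D3(BJ)/def2-SVP in the gas phase, and beside it stands a barrier of 13.4 kcal/mol in electronic energy above the minimum at the reactant end of the path at ωB97M-V/def2-TZVP//B3LYP-D3(BJ)/def2-SVP in the gas phase. How far have the two changing bonds come there, judged by bond order? The two forming and breaking bonds have made 5% of their change in bond order at the transition state, on average: by that measure (under 40% early, over 60% late) it is early; where it lies on the way, in per cent of the stretch, is another measure. Along the path the bonds change in one stage.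

Now look at H3, with B3 on one side of it and C2 on the other. At 25% of the stretch of the path in which the bonds change the electronic energy at B3LYP-D3(BJ)/def2-SVP in the gas phase is 12.2 kcal/mol above the minimum at the reactant end of the path, with H3-C2 at 1.76 Å (bond order 0.21), B3-H3 at 1.29 Å (0.69).

Stay with the same two bonds, H3-C2 and B3-H3. At 97% of that stretch the energy is -15.2 kcal/mol, with H3-C2 at 1.12 Å (bond order 0.88), B3-H3 at 1.99 Å (0.05).

The point at 97% of that stretch is not the path's end: its energy stands 25.3 kcal/mol above the minimum at the product end of the path. The calculation gives a reaction energy in electronic energy between the minima at the two ends of the path at B3LYP-D3(BJ)/def2-SVP in the gas phase that comes to -40.5 kcal/mol.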